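Bonds to make and break in `N(Cc1cc(c(NCC2CCCCC2)[c:4]c1OC[CH:5]=[CH2:8])O)C1CCCCC1>>C1CCCC(NCc2cc(c(NCC3CCCCC3)[c:4]3[C@H:5]([CH2:8])COc23)O)C1`: C5-C4 is the one new bond, and no bond breaks as drawn. C8-C5 becomes a single bond. In kind, the step is an attack of an aryl radical on an allyl group that closes a five-membered ring.

Who sits where? C4 is the ring carbon with the unpaired electron in the reactant, and it carries no hydrogen. One ring neighbour of C4 bears the ether oxygen of the allyl group; the other bears the nitrogen of the cyclohexylmethylamino group. Further round the ring stand a hydroxyl group and a cyclohexylaminomethyl group. C5 is the inner carbon of the allyl double bond, joined to the methylene group on the ether oxygen. C8 is the terminal methylene. In the product, as drawn, C5 is a stereocentre and the unpaired electron sits on C8, outside the new ring.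

Open questions: how close are C5 and C4 in the transition structure, and how long is C8-C5 there? The optimised reactant has a C8-C5 separation of 1.32 Å at the path's reactant end. The computation yields C5-C4 measuring 2.32 Å in the transition structure, alongside C8-C5 measuring 1.34 Å in the transition state. The product has a C5-C4 distance of 1.52 Å at the path's product end, with C8-C5 measuring 1.48 Å at the path's product end.

Now the energies: how high is the barrier, and where does the step land? The origin of the geometries and energies is OrbMol v2, which is a neural network potential. For the numbers here, counting starts at the starting minimum, in gas-phase free energy (1 atm, 298 K, low modes after Grimme). This ring closure has a barrier that comes to 3.2 kcal/mol. For the whole step, the calculation gives a -32.8 kcal/mol reaction energy from one end of the path to the other. One initial conformer underlies the barrier. The potential approximates ωB97M-V in def2-TZVPD.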